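In `O=c1o[cH:8][cH:2][cH:9][cH:6]1.CCS[CH:4]=[CH2:5]>>CCS[C@H:4]1[C@H:8]2OC(=O)[C@H:6]([CH:9]=[CH:2]2)[CH2:5]1`, C6-C5 and C8-C4 are the bonds to be made, while C5-C4, C2-C8 and C6-C9 each drop to a single bond. The step drawn here, read from left to right, is a Diels-Alder reaction of a 2-pyrone with an alkene. The left side holds `O=c1[cH:6][cH:9][cH:2][cH:8]o1`, a six-membered ring of five carbons and one oxygen, with a carbonyl group in the ring between that ring oxygen and C6. C8 is the ring carbon bonded to the ring oxygen, and it carries one hydrogen; C6, at the other end of the four-carbon run C8, C2, C9, C6, carries one hydrogen and the carbonyl carbon. The partner `[CH2:5]=[CH:4]SCC` is ethyl vinyl sulfide: C4 carries one hydrogen and the sulfur atom with its ethyl group, and C5 is a methylene end. C9-C2, the bond between the two inner carbons of that run, rises to a double bond. The right side holds one molecule, `CCS[C@@H:4]1[CH2:5][C@H:6]2[CH:9]=[CH:2][C@@H:8]1OC2=O`, a bicyclic lactone. C8 and C6 are its bridgeheads, and three two-atom bridges join them: the ring oxygen with the carbonyl carbon, C2 with C9, and C4 with C5. The drawing gives the product defined stereocentres at C4, C8 and C6. The energies are electronic, in the gas phase; reaction energies are differences between the separate, relaxed molecules of the two sides; both levels are run on one set of geometries, from B3LYP-D3(BJ)/def2-SVP. For this step the calculation gives a reaction energy of -13.9 kcal/mol at B3LYP/def2-SVP and of -23.9 kcal/mol at B3LYP-D3(BJ)/def2-SVP: the reaction energy shifts by -10.0 kcal/mol. Over 317 counted steps of this class, shifts run from -12.2 kcal/mol to -8.8 kcal/mol in eight cases of ten, with a median of -10.4 kcal/mol; this step, one of those counted, lies inside that span. On a further step of the class, its reaction energy at B3LYP/def2-SVP less 10.4 kcal/mol stands for the one at B3LYP-D3(BJ)/def2-SVP; 1.8 kcal/mol is the margin, as far as that span reaches from the median; the margin is on the shift between the two levels alone, not on how accurate either level is. Applied to this step, the rule turns -13.9 kcal/mol into -24.3 kcal/mol (less 10.4 kcal/mol); at B3LYP-D3(BJ)/def2-SVP the calculation gives -23.9 kcal/mol, 0.4 kcal/mol away, inside the margin.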